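`FC(F)[S@@:8]([S:2][CH3:6])=[O:4]`

A difluoromethyl group, its carbon bearing two fluorine atoms and a hydrogen, sits on S8 in the reaction `FC(F)[S@@:8]([S:2][CH3:6])=[O:4]>>[CH2:6]=[S:2].FC(F)[S:8][OH:4]`. S8 also bears S2 and O4, the latter drawn with a double bond. S2 bears a methyl group with carbon C6, and H6 is one of its three hydrogens.

The step drawn here, read from left to right, is a syn elimination of a thiosulfinate over five centres, giving a thiocarbonyl compound and a sulfenic acid.

What is each molecule? The reactant `[CH3:6][S:2][S@@:8](=[O:4])C(F)F` is the thiosulfinate, with S2-S8 joining its two sulfur atoms. On the product side stand the thiocarbonyl compound `[CH2:6]=[S:2]`, a methylene end doubly bonded to S2, and the sulfenic acid `[OH:4][S:8]C(F)F`, in which S8 bears the difluoromethyl group and the hydroxyl oxygen O4.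

Which bonds are new and which are gone? H6-O4 forms, while H6-C6 and S2-S8 break: H6 passes from C6 to O4.

What becomes of the two remaining bonds between the reacting atoms? C6-S2 rises to a double bond, and S8-O4 drops to a single bond.

Both levels are run on one set of geometries, from B3LYP-D3(BJ)/def2-SVP; reaction energies are differences between the separate, relaxed molecules of the two sides; the comparison is of electronic energies in the gas phase. The reaction energy of this step is 11.9 kcal/mol at B3LYP/def2-SVP, 17.4 kcal/mol at B3LYP-D3(BJ)/def2-SVP, a shift of +5.5 kcal/mol. For this class (96 counted steps), the same change of level shifts the reaction energy by +7.7 kcal/mol in the median, by +6.2 kcal/mol to +8.9 kcal/mol in eight of ten; this step is among those counted and lies under that span. For a further step of this class, add 7.7 kcal/mol to the value at B3LYP/def2-SVP, and the result estimates that step's reaction energy at B3LYP-D3(BJ)/def2-SVP, give or take 1.5 kcal/mol, that span's farthest reach from its median; it is the shift's spread that the margin measures: how near either level comes to the true value is another matter. This step by the rule: 11.9 kcal/mol plus 7.7 kcal/mol comes to 19.6 kcal/mol; at B3LYP-D3(BJ)/def2-SVP the calculation gives 17.4 kcal/mol; the difference, 2.2 kcal/mol, is outside the margin; taken over unchanged, the value at B3LYP/def2-SVP would lie 5.5 kcal/mol from the one at B3LYP-D3(BJ)/def2-SVP.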